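The first thought of a forecaster seeing these structures would be that a plain aldehyde should make a poor partner for a bromine-bearing diene. The reaction as drawn is `Br/[CH:5]=[CH:6]/[CH:7]=[CH2:4].Fc1cc(F)cc(C[CH:8]=[O:9])c1>>Fc1cc(F)cc(C[C@H:8]2[C@@H:5](Br)[CH:6]=[CH:7][CH2:4][O:9]2)c1`.

The step drawn here, read from left to right, is a hetero-Diels-Alder reaction of a diene with a heterodienophile.

In this case, partner A is `[CH2:4]=[CH:7]/[CH:6]=[CH:5]/Br`, which bears C4, C5, C6 and C7, and partner B is `[O:9]=[CH:8]Cc1cc(F)cc(F)c1`, which bears C8 and O9. The chain of partner A runs from C4, its methylene end, through C7 and C6 to C5, the carbon that carries the bromine. In partner B, C8 is the carbonyl carbon, and it carries a methylene arm to a ring with two fluorine atoms. Two bonds form, C5-C8 and C4-O9, and a six-membered ring closes with the oxygen inside it. In the drawn product, C8-O9 has dropped to a single bond, as have C5-C6 and C7-C4, while C6-C7 has risen to a double bond.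

The forecaster reasoned that an unactivated aliphatic aldehyde would be a poor dienophile. It reasoned too that the bromine on C5 would offer little activation. With no catalyst to help, the climb should be hard. The forecaster inferred its figure for the barrier from these points. For the geometry, it pictured a single concerted event with two unequal bonds. The forecaster judged that the oxygen would be the more nucleophilic end and that C4 would be the more accessible terminus. It expected C4-O9 to be the more advanced bond. It expected C5-C8 to stay long at the bromine-bearing carbon. The forecaster concluded that the transition state would lie near the middle of the path because the climb would be hard and the reaction not strongly exothermic.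

Turning to the calculation, the path itself comes under consideration. The path has a single stage. The transition state belongs to the endo path, and its reacting atoms form a ring of six atoms. The optimised structure has C5-C8 measuring 2.08 Å at the transition state. The forecast of 2.40 Å for C5-C8 proved 0.32 Å too long. The carbon-oxygen bond appears as C4-O9 measuring 2.00 Å; the forecast of 2.00 Å for C4-O9 proved exactly right, which counts as a hit. The ring of the product has C5-C8 measuring 1.54 Å at the product end of the path and C4-O9 measuring 1.42 Å.

How far have the bonds come at the saddle point? The charges are IAO charges and the bond orders are of Wiberg's kind, in the IAO basis, at B3LYP-D3(BJ)/def2-SVP. The two new bonds appear there as C5-C8 with a bond order of 0.45 at the transition state and C4-O9 with a bond order of 0.37. Within the chain of partner A, the calculation shows C6-C7 with a bond order of 1.43, C5-C6 with a bond order of 1.39 and C7-C4 with a bond order of 1.45. The carbonyl group of partner B has C8-O9 with a bond order of 1.44. C5-C8 has made 46% of its change in bond order, and C4-O9 has made 38% of its change in bond order. By this measure, the forecast that C4-O9 would be the more advanced bond does not hold. The two forming bonds have made 42% of their change in bond order on average. Regarding the place of the saddle point along the path, the blind forecast that the transition state would be central holds: the saddle point is central. As to charge, partner A has given up 0.18 e of charge at the transition state, and partner B has taken up 0.18 e of charge at the transition state.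

The energies come next. Here the level is ωB97M-V/def2-TZVP//B3LYP-D3(BJ)/def2-SVP in the gas phase, energies are told in electronic energy and a barrier is measured from the separated molecules, save where something else is named. The step as a whole carries a reaction energy that comes to -31.0 kcal/mol between the separate, relaxed molecules of the two sides, in electronic energy at ωB97M-V/def2-TZVP//B3LYP-D3(BJ)/def2-SVP in the gas phase. The climb can be divided between the two partners and their contact. The electronic distortion energy of partner B at B3LYP-D3(BJ)/def2-SVP in the gas phase, 13.7 kcal/mol, is smaller than that of partner A, 27.8 kcal/mol. The 27.8 kcal/mol of electronic energy to distort partner A, the 13.7 kcal/mol of electronic energy to distort partner B and the electronic interaction energy of -25.7 kcal/mol between them add up to the barrier of 15.8 kcal/mol in electronic energy above the separated molecules at B3LYP-D3(BJ)/def2-SVP in the gas phase. Two continuum media offer a further view of the same saddle point. At B3LYP-D3(BJ)/def2-SVP, in electronic energy, the SMD (solvation model based on density) continuum model of toluene in place of the gas phase raises the barrier, counted from the separated molecules, by 2.1 kcal/mol. At B3LYP-D3(BJ)/def2-SVP, in electronic energy, the SMD (solvation model based on density) continuum model of acetonitrile in place of the gas phase raises the barrier, counted from the separated molecules, by 3.3 kcal/mol.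

The remaining question is how high the barrier stands across the methods. Keeping the structures of the saddle point and of the minima on both sides as B3LYP-D3(BJ)/def2-SVP gave them, the barrier in electronic energy above the separated molecules in the gas phase is 15.8 kcal/mol at B3LYP-D3(BJ)/def2-SVP, 20.3 kcal/mol at B3LYP-D3(BJ)/def2-TZVP, 19.9 kcal/mol at ωB97X-D/def2-SVP, 24.3 kcal/mol at ωB97X-D/def2-TZVP and 22.5 kcal/mol at ωB97M-V/def2-TZVP. The blind forecast of 30.0 kcal/mol for the barrier in electronic energy above the separated molecules at ωB97M-V/def2-TZVP//B3LYP-D3(BJ)/def2-SVP in the gas phase proved 7.5 kcal/mol too high.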